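Let's stand at the reactant end of the path, class, where every bond is as drawn. Here is the reaction you are going to follow: `C[C:6](=[S:4])[O:7][c:1]1cccc(F)c1>>C[C:6]([S:4][c:1]1cccc(F)c1)=[O:7]`. Take the left-hand side with me. What is bonded to C6? You find a methyl group, a double bond to S4 and a single bond to O7. And what does O7 hold on its other side? It holds the ring carbon C1, a member of a six-membered carbon ring that also carries a fluorine. Now take the right-hand side. C6 keeps its methyl group, O7 is now double-bonded to C6, and S4 is bonded to both C6 and C1. Do you see what stays the same? The methyl group and the fluorine-bearing ring appear on both sides, and the ring has changed its partner at C1.

As drawn, from left to right, this step is a 1,3 shift of an aryl group from oxygen to sulfur in O-aryl thiono compounds.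

What has to change to get from left to right? Start at C1: C1-S4 forms and C1-O7 breaks. Now go to C6: O7-C6 rises to a double bond and C6-S4 drops to a single bond. You can read all of that off the drawing. For energies and bond orders you turn to the calculation.

The setting, unless another is named: electronic energy, B3LYP-D3(BJ)/def2-SVP, the gas phase, with a barrier measured from the minimum at the reactant end of the path. Bond orders are Wiberg bond orders in the IAO basis.

Fix your eye on C1-S4 and C1-O7. The point at 4% of the stretch of the path in which the bonds change has an electronic energy at B3LYP-D3(BJ)/def2-SVP in the gas phase of 17.4 kcal/mol above the minimum at the reactant end of the path, with 2.57 Å for C1-S4 (bond order 0.08), 1.47 Å for C1-O7 (0.90).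

Where, on the road of C1 from O7 to S4, does the transition state lie? The transition state lies at 49% of the stretch of the path in which the bonds change. And how high does it stand for C1 on that road? The calculation gives a 41.4 kcal/mol barrier above the minimum at the reactant end of the path, in electronic energy at B3LYP-D3(BJ)/def2-SVP in the gas phase. Right beside it stands a 43.3 kcal/mol barrier above the minimum at the reactant end of the path, in electronic energy at ωB97M-V/def2-TZVP//B3LYP-D3(BJ)/def2-SVP in the gas phase. What about the bond orders of C1-S4 and C1-O7 at that transition state? At the transition state the two forming and breaking bonds stand, on average, at 53% of their change in bond order; under 40% counts as early and over 60% as late, so it is central; the per cent of the stretch measures something else, the place on the way. Along the path the bonds change in one stage.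

Look once again at C1-S4 and C1-O7. The point at 98% of the stretch of the path in which the bonds change has an electronic energy at B3LYP-D3(BJ)/def2-SVP in the gas phase of 12.7 kcal/mol above the minimum at the reactant end of the path, with 1.96 Å for C1-S4 (bond order 0.95), 2.28 Å for C1-O7 (0.04). The path goes on beyond the point at 98% of that stretch: the energy there is still 23.7 kcal/mol above the minimum at the product end of the path. In the calculation, the step has a reaction energy that comes to -11.0 kcal/mol between the minima at the two ends of the path, in electronic energy at B3LYP-D3(BJ)/def2-SVP in the gas phase.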